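`C[CH:4]=[N+:9]=[N-:5].COC(=O)C[C:8]#[CH:2]>>COC(=O)C[C:8]1=[CH:2][N:5]=[N:9][C@@H:4]1C`

`COC(=O)[CH:4]=[N+:9]=[N-:5].COC(=O)C[C:8]#[CH:2]>>COC(=O)C[C:8]1=[CH:2][N:5]=[N:9][C@@H:4]1C(=O)OC`

Taken from left to right as drawn, the one reaction is a 1,3-dipolar cycloaddition of a diazo compound to an alkyne and so is the other.

The single change between the two reactions is the group on C4: a methyl group in the methyl member, a methoxycarbonyl group in the methoxycarbonyl member. On the left-hand side of each reaction stand two molecules. One is the diazo compound, in which C4 is double-bonded to N9 and N9 to the terminal nitrogen N5, with a formal positive charge on N9 and a formal negative charge on N5. The other, common to both members, is an alkyne whose triple bond joins C2, which carries a hydrogen, to C8, which carries a methylene group bearing a methyl ester. On the right-hand side of each reaction stands one molecule, with a ring of five atoms in the order C4, C8, C2, N5, N9, and with no formal charges. Two bonds form, C4-C8 and N5-C2. C4-N9 drops to a single bond and C8-C2 drops to a double bond, and no pair of bonded atoms on the left-hand side is parted on the right-hand side. The changed group is bonded directly to C4 on both sides, an atom whose bonds change; on the right-hand side C4 is a ring carbon carrying that group and a hydrogen.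

Lower means more negative or less positive, and a lower member is named only where the two differ by more than 1.0 kcal/mol; the four numbers rest on the structures optimised at B3LYP-D3(BJ)/def2-SVP; the four reaction energies are electronic energies, computed for the gas phase; either member's reaction energy is a difference between the separate, relaxed molecules of the two sides: right-hand side less left-hand side.

The methyl member has a reaction energy of -52.3 kcal/mol at B3LYP/def2-SVP, the methoxycarbonyl member one of -43.1 kcal/mol; the two differ by 9.2 kcal/mol, with the methyl member the lower.

For the reaction energy at B3LYP-D3(BJ)/def2-SVP the calculation returns -59.0 kcal/mol for the methyl member and -50.3 kcal/mol for the methoxycarbonyl member; the two differ by 8.7 kcal/mol, with the methyl member the lower.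

The difference, the methoxycarbonyl member's reaction energy less the methyl member's, is what a formal exchange would cost or give: the methoxycarbonyl member's reaction forwards together with the methyl member's backwards.

Putting B3LYP-D3(BJ)/def2-SVP in place of B3LYP/def2-SVP shifts the methyl member's reaction energy by -6.7 kcal/mol and the methoxycarbonyl member's by -7.2 kcal/mol; the difference was +9.2 kcal/mol and becomes +8.7 kcal/mol: a change of 0.5 kcal/mol.

From 315 reactions of this class 329 pairs were formed and counted: a pair's difference changes by a median of 0.7 kcal/mol, against 6.8 kcal/mol for a reaction energy alone, both as sizes; in eight pairs out of ten the change is 1.7 kcal/mol or less; ranking is possible at B3LYP/def2-SVP for 241 pairs: at B3LYP-D3(BJ)/def2-SVP the ranking comes out the same in 218, opposite in 5, too close to call in 18; this pair is part of that count.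

If a further pair from the class is to be judged, the difference at B3LYP/def2-SVP is kept as the estimate at B3LYP-D3(BJ)/def2-SVP, with 1.7 kcal/mol either way covering eight cases out of ten; of the 241 ranked pairs the ranking survives in 218; single reaction energies are shifted at least twice as much, 6.8 kcal/mol against 0.7 kcal/mol in the median; the accuracy of either level is not what these counts test.

Held against that rule, this pair's difference changes by 0.5 kcal/mol, within the rule's 1.7 kcal/mol; and the methyl member keeps the lower reaction energy from B3LYP/def2-SVP to B3LYP-D3(BJ)/def2-SVP.

How often such an estimate holds was counted on some computed cases of the class; for further cases it may hold less often.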